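`C=[C:7]([OH:5])[O:3][C:6](=O)O`

Which of C6-O5, C6-O3, C7-O5 and C7-O3 are made, and which are broken, in `C=[C:7]([OH:5])[O:3][C:6](=O)O>>O=[C:6](O)[OH:5].C=[C:7]=[O:3]`? The steps classed with this one are steps that start from one molecule, taken from two public data sets and computed anew; they share one pattern of bonds with it: a carbon-oxygen bond forms, two carbon-oxygen bonds break and a carbon-oxygen single bond becomes a double bond. Membership goes by the changing bonds and by which of them share an atom, not by what else the molecule bears; the largest member has 10 non-hydrogen atoms.

What is the reactant? It is one open chain, with no ring as drawn. At one end stands a methylene carbon, double-bonded to C7. C7 bears no hydrogen; its other two neighbours are the hydroxyl oxygen O5 and the bridging oxygen O3. O3 links C7 to C6, and C6 carries a carbonyl oxygen and a second hydroxyl group.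

Which atoms react? There are four: C6, O3, C7 and O5. As drawn, O3 is bonded to both carbons, while O5 is bonded to C7 alone and has no bond to C6.

What changes at each carbon? At C6, C6-O3 breaks and the new bond C6-O5 forms. At C7, C7-O5 breaks and C7-O3 rises to a double bond. At the saddle point, the reacting atoms form a ring of four atoms.

What comes out? The chain gives two molecules. In carbonic acid, `O=[C:6](O)[OH:5]`, C6 now bears three oxygens: the carbonyl oxygen and two hydroxyl groups, one of them O5. In ketene, `C=[C:7]=[O:3]`, C7 now bears two double bonds, one to the methylene carbon and one to O3.

In this class one molecule passes through the saddle point; level, geometries and harmonic frequencies: B3LYP-D3(BJ)/def2-SVP; an ideal gas, 298.15 K, 1 atm; barriers count from the minimum at the reactant end of the path. A free energy of activation holds more than the electronic barrier: the changes in zero-point energy and thermal enthalpy, and the entropy change times minus the temperature. In electronic energy the barrier is 52.4 kcal/mol, in free energy 50.8 kcal/mol: this step's correction comes to -1.6 kcal/mol. 110 steps of the class are counted: their median correction is -2.1 kcal/mol, and four of five run from -3.4 kcal/mol to -0.9 kcal/mol; this step's correction lies inside that range. For a further step of the class: its electronic barrier less 2.1 kcal/mol, margin 1.3 kcal/mol: enough in at least four of five counted steps. For this step the median correction gives 50.3 kcal/mol, the computed barrier 50.8 kcal/mol: a gap of 0.5 kcal/mol, inside the margin.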